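A methylene end, an acetyl group and a tertiary alcohol carbon sit on or next to the reacting atoms of the step `C=[C:2]([C:8](C)=O)[C:3](C)(C)[OH:7]>>C=[C:2]=[C:3](C)C.C[C:8](=O)[OH:7]`. In this step, as in every member of its class, a carbon-oxygen bond forms, a carbon-carbon bond breaks, a carbon-oxygen bond breaks and a carbon-carbon single bond becomes a double bond; the members are steps that start from one molecule, all from two public data sets and recomputed here. The sorting looks at the changing bonds and at which of them share an atom, at nothing beyond in the molecule; the members hold up to 10 non-hydrogen atoms. In the reactant, a hydroxy ketone that is also a terminal alkene, C2 carries the methylene end through a double bond and has single bonds to C8 and C3. C8 is the carbonyl carbon of the acetyl group and bears a methyl group and the carbonyl oxygen. C3 is the tertiary alcohol carbon and bears two methyl groups and the hydroxyl oxygen O7. As drawn, O7 stands on C3 and C8 stands on C2, with C3 and C2 bonded to each other. At the saddle point C8, O7, C3 and C2 form a ring of four atoms. C8-O7 forms, C8-C2 breaks, C3-O7 breaks, and C3-C2 rises to a double bond. The reactant comes apart into two molecules. One is the allene `C=[C:2]=[C:3](C)C`, in which C2 now bears two double bonds, to the methylene carbon and to C3. The other is acetic acid `C[C:8](=O)[OH:7]`, in which C8 now bears O7 as its hydroxyl oxygen. Geometries from B3LYP-D3(BJ)/def2-SVP; on them electronic energies in the gas phase, barriers from the minimum at the reactant end of the path. This step's barrier is 64.3 kcal/mol at B3LYP/def2-SVP and 64.2 kcal/mol at B3LYP-D3(BJ)/def2-SVP: it moves by -0.1 kcal/mol. Its class, 343 steps computed alike, has a median of -0.1 kcal/mol for that change, with eight of ten from -0.8 kcal/mol to +0.4 kcal/mol: this step lies inside that span. The class's median move is small, -0.1 kcal/mol, so it is the allowance that counts; the barrier at B3LYP-D3(BJ)/def2-SVP of a next step computed alike is estimated by its barrier at B3LYP/def2-SVP with the class's median added, give or take 0.7 kcal/mol: it held in eight of ten or more of these steps. This step's own barriers, 64.3 kcal/mol at B3LYP/def2-SVP and 64.2 kcal/mol at B3LYP-D3(BJ)/def2-SVP, differ by 0.1 kcal/mol; the class's median added gives a sum of 64.2 kcal/mol, 0.0 kcal/mol away: within the allowance. This step is itself among the 343 steps counted.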